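`O=C(C[S:7][O:8][CH2:3][C:6]#[CH:9])C(F)(F)F`

Five atoms, S7, O8, C3, C6 and C9, make up the ring of reacting atoms at the saddle point of the step `O=C(C[S:7][O:8][CH2:3][C:6]#[CH:9])C(F)(F)F>>O=C(C[S@:7]([CH:9]=[C:6]=[CH2:3])=[O:8])C(F)(F)F`. As drawn, from left to right, this step is a [2,3]-sigmatropic rearrangement of a propargylic sulfenate to an allenyl sulfoxide.

The reactant `[CH:9]#[C:6][CH2:3][O:8][S:7]CC(=O)C(F)(F)F` is an open chain in which the sulfur atom S7 has two single bonds: one to O8 and one to a methylene carbon outside the set of reacting atoms. That methylene carbon is attached to a ketone carbonyl carbon, which in turn carries a trifluoromethyl group. This side chain stands apart from the bonds that change and reappears unaltered in the product. O8 is bonded to S7 and to C3, a methylene carbon with two hydrogens. C3 is joined by a single bond to C6, which bears no hydrogen, and C6 is joined by a triple bond to C9, the alkyne terminus, which bears one hydrogen.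

One bond forms, C9-S7, between the alkyne terminus and sulfur. One bond breaks, C3-O8, which separates the three-carbon unit from oxygen. Three further bonds change order: C6-C3 rises to a double bond, O8-S7 rises to a double bond, and the triple bond C9-C6 becomes a double bond. New in the product `[CH2:3]=[C:6]=[CH:9][S@:7](=[O:8])CC(=O)C(F)(F)F` is an allene unit made of C9, C6 and C3, with a methylene end at C3. It is attached through C9 to a sulfur atom that now bears a double bond to O8 and is drawn as a stereocentre. Counted from the reactant at its lowest located minimum; in this class one molecule passes through the saddle point; all at B3LYP-D3(BJ)/def2-SVP in the gas phase, the geometries and harmonic frequencies too. Added here is the change in zero-point energy, the energy that a molecule's vibrations keep even at absolute zero. The barrier goes from 21.9 kcal/mol in electronic energy to 20.6 kcal/mol with zero-point energy: by -1.3 kcal/mol. 66 reactions counted for the class: a median correction of -1.5 kcal/mol, four in five between -1.8 kcal/mol and -1.3 kcal/mol. For a further reaction of the class: its electronic barrier less 1.5 kcal/mol, margin 0.3 kcal/mol: enough in at least four of five counted reactions. Here: 20.4 kcal/mol with the median correction, 20.6 kcal/mol by the calculation: 0.2 kcal/mol apart, inside the margin.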